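Class, look at this drawing: `[CH:7]#[N+:9][NH-:1].FC(F)(F)OC[C:4]#[CH:6]>>FC(F)(F)OC[c:4]1[nH:1][n:9][cH:7][cH:6]1`. The forecaster thought at once of a highly reactive dipole meeting an alkyne.

The step drawn here, read from left to right, is a 1,3-dipolar cycloaddition of a nitrile imine to an alkyne.

Partner A is `[CH:7]#[N+:9][NH-:1]`, which bears N1, C7 and N9, and partner B is `[CH:6]#[C:4]COC(F)(F)F`, which bears C4 and C6.

Read the atoms off the drawing before anything else. N9 sits in the middle of the chain from C7 to N1, and N1 keeps its hydrogen in the product ring. C4 and C6 are the two alkyne carbons, and C4 carries the trifluoromethoxymethyl group. Two bonds must form, C7-C6 and N1-C4, and they close a ring of five atoms.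

What comes next in the reasoning? The forecaster reasoned that closing this ring should release a great deal of energy. It concluded that the transition state should be early, with both forming bonds still long.

Which of the two bonds should be shorter there? The forecaster thought C7 the softer, more nucleophilic end of the dipole, and it expected C6 to be the more open alkyne carbon. It expected C7-C6 to be shorter than N1-C4 at the transition state.

And how high should the climb be? The forecaster expected a low barrier above the weakly bound complex, since the intrinsic barrier of this addition should be small.

Now to the calculation: here the level is ωB97M-V/def2-TZVP//B3LYP-D3(BJ)/def2-SVP in the gas phase, energies are told in electronic energy with zero-point energy and a barrier is measured from the complex of the two partners, save where something else is named. How does the path run? The path runs in one stage.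

Take the geometry of the saddle point, one bond at a time. The optimised structure has a C7-C6 distance of 2.28 Å at the transition state, and the forecast of 2.18 Å for C7-C6 proved 0.10 Å too short, which counts as a hit. On the other side of the ring, the calculation places an N1-C4 distance of 2.48 Å. The forecast of 2.48 Å for N1-C4 proved exactly right, which counts as a hit. To see what these distances are heading for, compare a C7-C6 distance of 1.42 Å at the product end of the path and an N1-C4 distance of 1.37 Å.

You need one convention for the next step: by bond order is meant the Wiberg bond order in the IAO basis, by charge the IAO charge, at B3LYP-D3(BJ)/def2-SVP. Take the two forming bonds, and you find C7-C6 with a bond order of 0.25 at the transition state and N1-C4 with a bond order of 0.17. The same structure holds N9-N1 with a bond order of 1.50, C7-N9 with a bond order of 2.14 and C6-C4 with a bond order of 2.63.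

How far along their way are the new bonds? C7-C6 has covered 18% of the way to its product bond order, and N1-C4 has covered 13% of the way to its product bond order. On average the two forming bonds stand at 16% of their change in bond order. As to where the saddle point stands on the path, the blind forecast that the transition state would be early holds: this is an early transition state.

Which pair of frontier orbitals sits closer? The gap from the HOMO of partner A to the LUMO of partner B at B3LYP-D3(BJ)/def2-SVP, 6.6 eV, is smaller than the gap from the HOMO of partner B to the LUMO of partner A at B3LYP-D3(BJ)/def2-SVP, 7.3 eV.

What does the whole step release between its two ends? You have a -102.4 kcal/mol reaction energy in electronic energy with zero-point energy between the minima at the two ends of the path at ωB97M-V/def2-TZVP//B3LYP-D3(BJ)/def2-SVP in the gas phase.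

And what does it cost to bend the partners into shape? The electronic distortion energy of partner A at B3LYP-D3(BJ)/def2-SVP in the gas phase, 9.5 kcal/mol, is larger than that of partner B, 4.9 kcal/mol. Now you can break the climb from the separated molecules into its parts: the 9.5 kcal/mol of electronic energy to distort partner A, the 4.9 kcal/mol of electronic energy to distort partner B and the electronic interaction energy of -11.4 kcal/mol between them add up to the barrier of 3.0 kcal/mol in electronic energy above the separated molecules at B3LYP-D3(BJ)/def2-SVP in the gas phase.

So how high is the climb from the complex? In the calculation you arrive at a barrier that comes to 10.6 kcal/mol in electronic energy with zero-point energy above the complex of the two partners at ωB97M-V/def2-TZVP//B3LYP-D3(BJ)/def2-SVP in the gas phase. The blind forecast of 9.5 kcal/mol for the barrier in electronic energy with zero-point energy above the complex of the two partners at ωB97M-V/def2-TZVP//B3LYP-D3(BJ)/def2-SVP in the gas phase proved 1.1 kcal/mol too low, which counts as a hit.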